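The forecaster saw no number of the calculation, only the structures, the bonds that change, the level, the medium and what was asked. The reaction as drawn is `COc1ccc(-[c:11]2[n:10][n:1][cH:3][n:8][n:4]2)cc1.CO[C:6]#[CH:2]>>COc1ccc([C@@:11]23[N:10]=[N:1][C@@H:3]([N:8]=[N:4]2)[CH:2]=[C:6]3OC)cc1`. The step drawn here, read from left to right, is a Diels-Alder reaction of an azine with an alkyne. Partner A is `COc1ccc(-[c:11]2[n:10][n:1][cH:3][n:8][n:4]2)cc1`, which bears N1, C3, N4, N8, N10 and C11, and partner B is `[CH:2]#[C:6]OC`, which bears C2 and C6.

The six-membered ring of partner A holds four nitrogens and two carbons. C3 carries a hydrogen and C11 carries the para-methoxyphenyl group. In partner B the methoxy group stands on C6 and a hydrogen on C2. Two bonds form, C11-C6 and C3-C2, and they close a bicyclic product. In that product as drawn, N4-N8, N10-N1 and C6-C2 are double bonds.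

The forecaster reasoned that the ring of partner A was strongly electron-poor because of its four nitrogens. It expected the oxygen lone pair of the methoxy group to push electron density onto C2. The forecaster judged C3 to be the more electrophilic ring carbon, and it thought the para-methoxyphenyl group would soften C11. The forecaster expected C3-C2 to be a fairly advanced contact at the transition state, and it expected C11-C6 to remain a longer contact that was forming loosely. The forecaster argued that an alkyne would be a stiff partner. It expected the para-methoxyphenyl group to raise the barrier mildly by feeding density into the ring. It expected the methoxy group of partner B to compensate in part. The forecaster reasoned from these points toward a single figure for the barrier above the complex of the two partners. The forecaster concluded that the transition state would be early. It reasoned that both forming bonds would remain long and that the ring would have only begun to lose planarity.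

The height of the climb is the first matter for the calculation. Unless the sentence names something else, read every energy as electronic energy at ωB97M-V/def2-TZVP on geometries from B3LYP-D3(BJ)/def2-SVP in the gas phase and every barrier as measured from the complex of the two partners. The climb can be split into what each partner pays and what the two regain from each other. The 19.0 kcal/mol of electronic energy to distort partner A, the 10.6 kcal/mol of electronic energy to distort partner B and the electronic interaction energy of -18.0 kcal/mol between them add up to the barrier of 11.6 kcal/mol in electronic energy above the separated molecules at B3LYP-D3(BJ)/def2-SVP in the gas phase. The calculation arrives at a barrier of 22.9 kcal/mol at ωB97M-V/def2-TZVP//B3LYP-D3(BJ)/def2-SVP in the gas phase, in electronic energy, above the complex of the two partners. The blind forecast of 18.0 kcal/mol for the barrier in electronic energy above the complex of the two partners at ωB97M-V/def2-TZVP//B3LYP-D3(BJ)/def2-SVP in the gas phase was 4.9 kcal/mol too low. The step as a whole comes out with a reaction energy of -35.0 kcal/mol at ωB97M-V/def2-TZVP//B3LYP-D3(BJ)/def2-SVP in the gas phase, in electronic energy, between the minima at the two ends of the path.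

The geometry of the saddle point comes next. The optimised structure has a C3-C2 distance of 1.94 Å at the transition state. The forecast of 2.15 Å for C3-C2 was 0.21 Å too long. The other new bond stands at a C11-C6 distance of 2.58 Å. The forecast of 2.62 Å for C11-C6 was 0.04 Å too long, which counts as a hit. The reference points for these two contacts are a C3-C2 distance of 1.48 Å at the product end of the path and a C11-C6 distance of 1.51 Å.

For what passes between the partners and for the state of the bonds, the charges are IAO charges and the bond orders are of Wiberg's kind, in the IAO basis, at B3LYP-D3(BJ)/def2-SVP. In the frontier orbitals, the gap from the HOMO of partner B to the LUMO of partner A at B3LYP-D3(BJ)/def2-SVP, 3.8 eV, is smaller than the gap from the HOMO of partner A to the LUMO of partner B at B3LYP-D3(BJ)/def2-SVP, 7.6 eV. Counted by molecule, partner A has taken up 0.21 e of charge at the transition state, and partner B has given up 0.21 e of charge at the transition state. Among the bonds, the two new contacts appear as C3-C2 with a bond order of 0.47 at the transition state and C11-C6 with a bond order of 0.15. Elsewhere in the reacting framework stand N4-N8 with a bond order of 1.57, N10-N1 with a bond order of 1.58 and C6-C2 with a bond order of 2.31. Set against the whole path, C3-C2 has made 44% of its change in bond order, and C11-C6 has made 15% of its change in bond order. On average the two forming bonds stand at 30% of their change in bond order. The blind forecast that the transition state would be early holds: this is an early transition state.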